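`CS(=O)(=O)[N:4]=[N+:6]=[N-:3].C[C:5]1=[CH:2]CCC1=O`

I start with the ring of atoms in which the bonds change. It has five members: N4, N6 and N3 from the azide chain, C5 and C2 from the carbon-carbon double bond of the ketone. Here is the reaction as drawn: `CS(=O)(=O)[N:4]=[N+:6]=[N-:3].C[C:5]1=[CH:2]CCC1=O>>CS(=O)(=O)[N:4]1[N:6]=[N:3][C@@:5]2(C)C(=O)CC[C@@H:2]12`. The step drawn here, read from left to right, is a 1,3-dipolar cycloaddition of an azide to an alkene.

I read the left side. In the azide, N4 carries the methylsulfonyl group through sulfur. N6 bears the positive formal charge and N3 the negative one. N4 and N3 are the two ends of the chain, and N6 sits between them. In the other partner, C5 carries a methyl group and is bonded to the carbonyl carbon. C2 carries a hydrogen and is bonded to a ring methylene carbon.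

Now the right side. N4 is bonded to C2. N3 is bonded to C5. So two bonds form, N4-C2 and N3-C5, and each end of the chain takes one carbon. C2-C5 drops to a single bond. N4-N6 drops to a single bond. The formal charges on N6 and N3 are gone in the drawing. The methyl group on C5 and the sulfonyl group on N4 stay where they are. The product is drawn with C5 and C2 as stereocentres.

The drawing leaves two things open: the height of the climb and the place of its top. I fix my terms now. The level is B3LYP-D3(BJ)/def2-SVP in the gas phase, the energies are given in electronic energy and a barrier is counted from the complex of the two partners, unless something else is named. Charges are IAO charges and bond orders are Wiberg bond orders in the IAO basis.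

I take N4-C2 and N3-C5 as my two gauges. In the calculation, at 3% of the stretch of the path in which the bonds change, the electronic energy at B3LYP-D3(BJ)/def2-SVP in the gas phase is 14.0 kcal/mol above the complex of the two partners, with N4-C2 at 2.49 Å (bond order 0.07), N3-C5 at 2.59 Å (0.05).

Where does the transition state lie? The transition state is reached at 42% of the stretch of the path in which the bonds change.

How high does it stand? The calculation gives a barrier of 23.1 kcal/mol at B3LYP-D3(BJ)/def2-SVP in the gas phase, in electronic energy, above the complex of the two partners. Beside it I put a barrier of 27.1 kcal/mol at ωB97M-V/def2-TZVP//B3LYP-D3(BJ)/def2-SVP in the gas phase, in electronic energy, above the complex of the two partners.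

How far has the bond change gone at that saddle point? The two forming bonds have made 36% of their change in bond order at the transition state, on average: by that measure (under 40% early, over 60% late) it is early; where it lies on the way, in per cent of the stretch, is another measure. The path has a single stage.

Next I read my two gauges again, N4-C2 and N3-C5, beyond the transition state. At 76% of the stretch of the path in which the bonds change, the electronic energy at B3LYP-D3(BJ)/def2-SVP in the gas phase is 10.4 kcal/mol above the complex of the two partners, with N4-C2 at 1.77 Å (bond order 0.74), N3-C5 at 1.82 Å (0.72).

From the point at 76% of that stretch the energy has 22.2 kcal/mol yet to fall to the minimum at the product end of the path. The step carries a reaction energy of -11.8 kcal/mol at B3LYP-D3(BJ)/def2-SVP in the gas phase, in electronic energy, between the minima at the two ends of the path.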